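`CCOc1cccc([C:7]2=[CH:6][C:9](=[O:1])[C:8](=[O:2])[O:4]2)c1>>CCOc1cccc([C:7]([CH:6]=[C:9]=[O:1])=[O:4])c1.[C-:8]#[O+:2]`

`c1cc(-c2ccncc2)cc([C:7]2=[CH:6][C:9](=[O:1])[C:8](=[O:2])[O:4]2)c1>>c1cc(-c2ccncc2)cc([C:7]([CH:6]=[C:9]=[O:1])=[O:4])c1.[C-:8]#[O+:2]`

As drawn, from left to right, either reaction is a loss of carbon monoxide from a furan-2,3-dione to an alpha-oxoketene.

Both the ethoxy member and the 4-pyridyl member start from the same five-membered ring of four carbons and one oxygen, with a benzene ring attached to it. Around the ring, O4 is bonded to C7 and C8, C7 is double-bonded to C6, C6 carries one hydrogen and is bonded to C9, and C9 is bonded to C8. C9 carries O1 and C8 carries O2, each as a carbonyl oxygen. The benzene ring sits on C7.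

The bond changes are the same in both reactions. Two bonds break, O4-C8 and C8-C9, and no new connection between atoms is made. C8 leaves the ring with O2 as carbon monoxide, with C8-O2 drawn as a triple bond. The other product is an open chain on the benzene ring, the alpha-oxoketene. In it, O4-C7 rises to a double bond, so O4 is now a ketone oxygen on C7. C6-C7 drops to a single bond. C9-C6 rises to a double bond, and C6, C9 and O1 form the ketene end of the chain.

The one group that is changed is on the benzene ring: an ethoxy group in the ethoxy member, a 4-pyridyl ring in the 4-pyridyl member. In both, it sits meta to the ring carbon that bears C7. That places it further off, on no atom that gains or loses a bond and next to none, and it stays in place in the alpha-oxoketene.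

The two barriers have one kind of zero: the reactant at its lowest located minimum; gaps of 1.0 kcal/mol or less are left uncalled; electronic energy and the gas phase hold for every barrier here; no structure is optimised anew for either level: the geometries are those of B3LYP-D3(BJ)/def2-SVP.

At B3LYP-D3(BJ)/def2-SVP the barrier is 29.8 kcal/mol for the ethoxy member and 28.1 kcal/mol for the 4-pyridyl member; the gap is 1.7 kcal/mol, and the lower barrier is the 4-pyridyl member's.

For the ethoxy member the barrier at ωB97M-V/def2-TZVP is 29.8 kcal/mol, for the 4-pyridyl member it is 27.9 kcal/mol: the two lie 1.9 kcal/mol apart, and the 4-pyridyl member has the lower barrier.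

Between B3LYP-D3(BJ)/def2-SVP and ωB97M-V/def2-TZVP the two barriers move by 0.0 kcal/mol (the ethoxy member) and -0.2 kcal/mol (the 4-pyridyl member); the gap between the two, counted as the 4-pyridyl member's barrier less the ethoxy member's, changes from -1.7 kcal/mol to -1.9 kcal/mol, by 0.2 kcal/mol.

Among 345 counted pairs that 238 reactions of the class form, the sizes of the moves have these medians: 0.7 kcal/mol for a barrier, 0.5 kcal/mol for a gap; for eight of ten gaps the move is 1.9 kcal/mol or less; the order that is called at B3LYP-D3(BJ)/def2-SVP, in 196 pairs, stands at ωB97M-V/def2-TZVP in 171, is turned round in 2 and is too close to call in 23; this pair is among those counted.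

Turning to a further pair of the class, the gap at ωB97M-V/def2-TZVP is usually found within 1.9 kcal/mol of the gap at B3LYP-D3(BJ)/def2-SVP; the barriers themselves move somewhat further: 0.7 kcal/mol in the median against 0.5 kcal/mol, less than twice as far; the 1.9 kcal/mol comes from the spread of the gaps' moves and holds nothing of the error of either level.

This pair's gap moves by 0.2 kcal/mol, within the 1.9 kcal/mol that eight of ten keep; the order of the two holds, with the 4-pyridyl member the lower at B3LYP-D3(BJ)/def2-SVP as at ωB97M-V/def2-TZVP.

How often such an estimate holds was counted on some computed cases of the class; for further cases it may hold less often.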